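At the reactant end of the path every bond still stands as drawn on the left of `C[N:9]([SiH3:6])[C:8](OCC#N)=[O:3]>>C/[N:9]=[C:8](\OCC#N)[O:3][SiH3:6]`. The step drawn here, read from left to right, is a 1,3-shift of a silyl group from nitrogen to oxygen.

What is the molecule at this end? It is `C[N:9]([SiH3:6])[C:8](OCC#N)=[O:3]`, a carbamate whose nitrogen bears a silyl group. The nitrogen N9 has three neighbours: a methyl group, the silicon Si6 and the carbonyl carbon C8. Si6 carries three hydrogens besides, and N9 is its one neighbour that is not hydrogen. C8 also has three neighbours: N9, the carbonyl oxygen O3, held by a double bond, and a further oxygen that has no label.

What hangs on that further oxygen? A methylene group, and on the methylene a cyano group. This chain stands on C8, and none of its atoms is a reacting atom. The methyl group on N9 is the other substituent beside the reacting atoms.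

How are the reacting atoms linked? As drawn they make a chain: Si6 to N9, N9 to C8, C8 to O3. Si6 and O3 share no bond at this end, and N9 and C8 stand between them.

Which bonds change? One bond forms and one breaks. Si6-O3 is the new bond, and Si6-N9 breaks. In the middle of the chain, N9-C8 rises to a double bond and C8-O3 drops to a single bond.

What stands at the product end? The structure there is `C/[N:9]=[C:8](\OCC#N)[O:3][SiH3:6]`. N9 now has two neighbours, the methyl group and C8, and it is joined to C8 by the double bond. C8 has N9 and two singly bonded oxygens: O3, which carries the silyl group through Si6, and the unlabelled oxygen with its methylene and cyano groups. Si6 still bears its three hydrogens, and O3 is now its neighbour in place of N9. Both ends are free of formal charge, and the two structures hold the same atoms. The methyl group stays on N9, and the chain with the cyano group stays on C8.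

Counted from the minimum at the reactant end of the path, the energies are electronic, at B3LYP-D3(BJ)/def2-SVP in the gas phase; how far a bond has come is measured by the share made of its change in Wiberg bond order from end to end of the path. 21.6 kcal/mol is the barrier, +13.0 kcal/mol the reaction energy. At the saddle point Si6-O3 measures 1.94 Å (bond order 0.43) and Si6-N9 measures 2.04 Å (bond order 0.44). At the saddle point the two forming and breaking bonds have come 54% of their way on the mean; its class, 46 steps computed alike, has a median of 51%, with eight of ten from 48% to 55%: this step lies at the upper edge of that span. Up to a reaction energy of +9.2 kcal/mol, their median, these steps make up the less uphill half, with saddle points at a median of 49%; the other half at 53%: in this class the bonds have come less far at the saddle points of the less uphill steps; this step is of the more uphill half. Three classes computed alike, in the order of their median reaction energies, each with that median and with the median of how far the bonds have come at its saddle points: 158 steps of the kind a 1,3-dipolar cycloaddition of an azimine to an alkyne: -51.5 kcal/mol, 30%; 195 steps of the kind a rearrangement of an isocyanide to a nitrile: -19.3 kcal/mol, 61%; this step's own class, 46 steps: +9.2 kcal/mol, 51%.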